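In the alcohol `[OH:7][CH2:5]C(F)F`, C5 bears the hydroxyl oxygen O7, the hydrogen H5 and a difluoromethyl group. In the ketone `C[C:4](=[O:8])CC(F)F`, the carbonyl carbon C4 bears a methyl group and a methylene group that leads on to a second difluoromethyl group. The step is drawn as `FC(F)[CH2:5][OH:7].C[C:4](CC(F)F)=[O:8]>>FC(F)[CH:5]=[O:7].C[C@H:4](CC(F)F)[OH:8]`. As drawn, from left to right, this step is an uncatalysed transfer of two hydrogens from an alcohol to a carbonyl group. On the drawing, H5-C5 and O7-H7 break, H5-C4 and H7-O8 form, C5-O7 rises to a double bond and C4-O8 drops to a single bond.

The forecaster reasoned that no metal or base was there to stage the two transfers apart, so the path should run in a single concerted stage. The forecaster expected O7-H7 to change before H5-C4, since it thought the two oxygens lay closer together than the two carbons. The forecaster judged the transfer of H5 to be the expensive part of the step. It expected the difluoromethyl group on C5 to make the departure of H5 harder, and it reasoned that the barrier would stand somewhat above the typical value for such transfers. The forecaster judged the partners similar in kind and the step near thermoneutral, so the transition state should be central.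

For what comes next, the level is B3LYP-D3(BJ)/def2-SVP in the gas phase, the energies are given in electronic energy and a barrier is counted from the complex of the two partners, unless something else is named. Bond orders are Wiberg bond orders in the IAO basis and charges are IAO charges. The atoms to watch along the path are H5 and H7. In the calculation, once 25% of the stretch of the path in which the bonds change lies behind, the electronic energy at B3LYP-D3(BJ)/def2-SVP in the gas phase has come to 23.1 kcal/mol above the complex of the two partners; H5-C4 measures 1.65 Å (bond order 0.13), H7-O8 measures 1.44 Å (0.19), H5-C5 measures 1.13 Å (0.80), O7-H7 measures 1.00 Å (0.68).

Where does the transition state lie? The transition state comes at 43% of the stretch of the path in which the bonds change. The blind forecast that the transition state would be central holds: judged by how far the bond changes have come at the transition state, 52% on average (under 40% early, over 60% late), the transition state is central; the per cent of the stretch says where it lies on the way, which is another measure. The calculation assigns the saddle point a 42.1 kcal/mol barrier in electronic energy above the complex of the two partners at ωB97M-V/def2-TZVP//B3LYP-D3(BJ)/def2-SVP in the gas phase. Beside it stands a 35.4 kcal/mol barrier in electronic energy above the complex of the two partners at B3LYP-D3(BJ)/def2-SVP in the gas phase. As to the height, the blind forecast of 40.0 kcal/mol for the barrier in electronic energy above the complex of the two partners at B3LYP-D3(BJ)/def2-SVP in the gas phase came out 4.6 kcal/mol too high.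

Do H7-O8 and H5-C4 change together or one after the other? Along the path H7-O8 and H5-C4 change together. Concerning O7-H7 and H5-C4, the blind forecast that O7-H7 would change before H5-C4 along the path stays open: the calculation does not settle it. The forecast that the path would run in one stage holds: along the path the bonds change in one stage.

H5 and H7 are the atoms to read again at the next point. Once 100% of the stretch of the path in which the bonds change lies behind, the electronic energy at B3LYP-D3(BJ)/def2-SVP in the gas phase has come to 19.8 kcal/mol above the complex of the two partners; H5-C4 measures 1.11 Å (bond order 0.86), H7-O8 measures 0.98 Å (0.80), H5-C5 measures 1.86 Å (0.06), O7-H7 measures 1.78 Å (0.07). The point at 100% of that stretch is not the path's end: its energy stands 6.5 kcal/mol above the minimum at the product end of the path. The computed step has a 13.3 kcal/mol reaction energy in electronic energy between the minima at the two ends of the path at B3LYP-D3(BJ)/def2-SVP in the gas phase. At this level and between these minima, the step lies further uphill than the forecaster's guess of near thermoneutral.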